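Which bonds are made and which are lost when the two molecules in `C[c:9]1[n:3][cH:8][cH:5][n:1][n:7]1.CO/[CH:10]=[CH:11]/[N+](=O)[O-]>>CO[C@@H:10]1[C@H:5]2[CH:8]=[N:3][C@:9](C)([N:7]=[N:1]2)[C@H:11]1[N+](=O)[O-]` combine? The step drawn here, read from left to right, is a Diels-Alder reaction of an azine with an alkene.

C9-C11 and C5-C10 have to be made, and in the drawing no pair of bonded atoms comes apart. The azine `C[c:9]1[n:3][cH:8][cH:5][n:1][n:7]1` is a six-membered ring, joined as N1, N7, C9, N3, C8, C5, and it bears a methyl group on C9 and a hydrogen on each of C8 and C5. The alkene `CO/[CH:10]=[CH:11]/[N+](=O)[O-]` has a methoxy group and a hydrogen on C10, and a nitro group and a hydrogen on C11. The new bonds join the nitro-bearing C11 to the methyl-bearing C9, and the methoxy-bearing C10 to C5. The product `CO[C@H:10]1[C@H:11]([N+](=O)[O-])[C@:9]2(C)[N:3]=[CH:8][C@H:5]1[N:1]=[N:7]2` is one bicyclic molecule with C5 and C9 as its bridgeheads, linked by three bridges: the pair N1 and N7, the pair C8 and N3, and the pair C10 and C11. N7-N1 rises to a double bond and N3-C8 rises to a double bond. C9-N7 drops to a single bond, N1-C5 drops to a single bond, C9-N3 drops to a single bond, C8-C5 drops to a single bond, and C11-C10 drops to a single bond. The product is drawn with a set configuration at C5, C9, C10 and C11.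

A reaction energy is the difference between the separate, relaxed molecules of the two sides; the two levels differ in how the energy is computed, not in the structures: the geometries are those of B3LYP-D3(BJ)/def2-SVP; the comparison is of electronic energies in the gas phase. This step's reaction energy is -5.3 kcal/mol at B3LYP-D3(BJ)/def2-SVP and 0.4 kcal/mol at B3LYP-D3(BJ)/def2-TZVP; the shift is +5.7 kcal/mol; the two levels give the reaction energy opposite signs. For this class (586 counted steps), the shift has a median of +6.0 kcal/mol, eight of ten from +5.1 kcal/mol to +7.5 kcal/mol; this step, one of those counted, lies inside that span. As to a further step of the class, its reaction energy at B3LYP-D3(BJ)/def2-SVP plus 6.0 kcal/mol stands for the one at B3LYP-D3(BJ)/def2-TZVP, allowing 1.5 kcal/mol, as far as that span reaches from the median; that margin is on the change of level alone. On this step: -5.3 kcal/mol plus 6.0 kcal/mol gives 0.7 kcal/mol; the calculation at B3LYP-D3(BJ)/def2-TZVP has 0.4 kcal/mol; the difference, 0.3 kcal/mol, is inside the margin. B3LYP-D3(BJ)/def2-TZVP puts this step's reaction energy too high: on the same geometries ωB97M-V/def2-TZVP gives -10.9 kcal/mol. In electronic energy the step is therefore downhill, not uphill.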